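`C[C:4](C)(C1CCCC1)[c:6]1[n:1][o:5][c:3](=O)[o:2]1`

Two methyl groups and a cyclopentyl ring sit on C4, and C4 sits on C6 of the five-membered ring in the reactant `C[C:4](C)(C1CCCC1)[c:6]1[n:1][o:5][c:3](=O)[o:2]1`. That ring runs from C6 through N1, O5, C3 and O2 back to C6, and C3 also carries a carbonyl oxygen outside the ring. On the other side stand the isocyanate `C[C:4](C)(C1CCCC1)[N:1]=[C:6]=[O:2]` and carbon dioxide `O=[C:3]=[O:5]`. As drawn, from left to right, this step is a loss of carbon dioxide from a dioxazolone to an isocyanate (the Lossen type). C4 passes from C6 to N1: C4-C6 breaks and C4-N1 forms, the one new bond of the step. C4 has four carbon neighbours in the reactant; in the isocyanate, three carbons and N1 surround it. Inside the ring, N1-O5 and C3-O2 break, which opens the ring at two places and divides its atoms into two fragments. One fragment holds N1, C6 and O2. In the isocyanate, N1 links C4 to C6, and C6-O2 rises to a double bond, with O2 as the terminal atom of the chain. The other fragment holds C3, O5 and the carbonyl oxygen. O5-C3 rises to a double bond, and C3 stands between its two oxygens as the central atom of carbon dioxide. One set of geometries, optimised at B3LYP-D3(BJ)/def2-SVP, serves both levels; electronic energies in the gas phase are used throughout; a reaction energy is the difference between the separate, relaxed molecules of the two sides. This step's reaction energy reads -46.0 kcal/mol at B3LYP/def2-SVP and -42.3 kcal/mol at B3LYP-D3(BJ)/def2-SVP, a shift of +3.7 kcal/mol. For this class (256 counted steps), the median shift is +3.5 kcal/mol and eight of ten fall between +3.2 kcal/mol and +4.2 kcal/mol; this step, one of those counted, lies inside that span. On a further step of the class, add 3.5 kcal/mol to the value at B3LYP/def2-SVP, and the result estimates its reaction energy at B3LYP-D3(BJ)/def2-SVP; the margin is 0.7 kcal/mol (how far the span above reaches from its median); such a margin covers the move from one level to the other and says nothing of the error left at the second. For this step the rule yields -46.0 kcal/mol plus 3.5 kcal/mol, that is -42.5 kcal/mol; the value computed at B3LYP-D3(BJ)/def2-SVP is -42.3 kcal/mol, 0.2 kcal/mol away, inside the margin.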